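Let us draw the two reactions side by side on the board. The methyl member is `C[N:5]=[N+:2]=[N-:9].Fc1ccccc1[C:7]#[CH:8]>>C[n:5]1[n:2][n:9][c:7](-c2ccccc2F)[cH:8]1`, and the vinyl member is `C=C[N:5]=[N+:2]=[N-:9].Fc1ccccc1[C:7]#[CH:8]>>C=C[n:5]1[n:2][n:9][c:7](-c2ccccc2F)[cH:8]1`. We read the structures as drawn. On the azide, the varied group sits on N5, an atom that takes on a new bond. On the alkyne, C7 carries the ortho-fluorophenyl group and C8 carries hydrogen, and that partner is the same in both reactions. Two bonds form, N5-C8 and N9-C7, and the three nitrogens and two carbons end up in a ring of five atoms. So the one change stands directly on a reacting atom.

What should that change do? The forecaster reasoned that the methyl group stays a spectator to the azide pi system. The vinyl double bond was expected to overlap with that pi system. This overlap was supposed to lower the pi levels of the dipole and bring its empty orbital closer to the filled orbital of the alkyne, a premise that is partly mistaken, since conjugation with a vinyl group lowers the empty pi level but raises the highest filled one. The forecaster thought the vinyl azide would also be easier to bend into the geometry of the transition state. The forecaster concluded that the vinyl member would have the lower barrier. The forecaster guessed how wide the gap would be as well.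

Unless something else is named, an energy here is an electronic energy at ωB97M-V/def2-TZVP on geometries from B3LYP-D3(BJ)/def2-SVP in the gas phase and a barrier is counted from the separated molecules. On the ordering of the two members, the blind forecast that the vinyl member would have the lower barrier does not hold: the barrier in electronic energy above the separated molecules at ωB97M-V/def2-TZVP//B3LYP-D3(BJ)/def2-SVP in the gas phase for the vinyl member, 21.5 kcal/mol, is higher than that for the methyl member, 20.1 kcal/mol. The blind forecast of 1.5 kcal/mol for the gap by which the vinyl member would lie below the other, both barriers taken in electronic energy above the separated molecules at ωB97M-V/def2-TZVP//B3LYP-D3(BJ)/def2-SVP in the gas phase, came out 2.9 kcal/mol too large. From one member to the other, the barrier in electronic energy above the separated molecules at ωB97M-V/def2-TZVP//B3LYP-D3(BJ)/def2-SVP in the gas phase of the vinyl member lies 1.4 kcal/mol above that of the methyl member.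

Now we look at each transition state in turn. The varied group sits on N5. The bond to ask about is N5-C8, and then N9-C7. Bond orders are Wiberg bond orders in the IAO basis and charges are IAO charges, at B3LYP-D3(BJ)/def2-SVP. With those definitions on the board, the two members are about the same in the share of its change in bond order that N5-C8 has made, the share of its change in bond order that N9-C7 has made, the charge on C8 and the charge on C7, all at the transition state. At the transition state of the vinyl member, N5-C8 and N9-C7 are about equally far along. As for the position of the saddle point along the path, the transition state is early in both members.

We also write down the charges on the two nitrogens that take the new bonds. Here we find -0.18 e on N5 at the transition state of the methyl member and -0.15 e on N9. Beside them stand -0.16 e on N5 at the transition state of the vinyl member and -0.13 e on N9.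

Then we follow each path down to the finished ring, where the reaction energy in electronic energy between the separate, relaxed molecules of the two sides at ωB97M-V/def2-TZVP//B3LYP-D3(BJ)/def2-SVP in the gas phase for the vinyl member, -75.0 kcal/mol, is higher than that for the methyl member, -78.1 kcal/mol. Finally, for the second pair of barriers on the board, the barrier in electronic energy above the separated molecules at B3LYP-D3(BJ)/def2-SVP in the gas phase for the methyl member, 14.9 kcal/mol, and that for the vinyl member, 15.5 kcal/mol, are about the same.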